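Question: for the step `Cl/[CH:8]=[CH:2]/[CH2:1][N:5]=[N+:4]=[N-:3]>>Cl[C@H:8]([N:3]=[N+:4]=[N-:5])[CH:2]=[CH2:1]`, how far along its path does the saddle point lie, how does that go with the reaction energy, and where does this step stand among the steps of its class?

The bond to be made is N3-C8 and the bond to be broken is N5-C1. The reactant and the product are isomers, and the six reacting atoms run in the order C8, C2, C1, N5, N4, N3 along the open chain of the reactant. As drawn, from left to right, this step is a [3,3]-sigmatropic shift of an allylic azide (Winstein rearrangement).

In the reactant, C1 is a methylene carbon that carries the azide group through N5 and is joined to C2 by a single bond. C2 and C8 share a carbon-carbon double bond. Each of these two carbons bears one hydrogen, and C8 bears the chlorine as well. As drawn, the double bond is trans: the chlorine on C8 and the carbon C1 on C2 stand on opposite sides of it. The azide group is a chain of three nitrogens, with a positive formal charge on N4 and a negative one on the terminal atom N3.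

In the product, that same terminal atom N3 is bonded to C8, and N5 has become the free end of the azide group. C1-C2 rises to a double bond and C2-C8 drops to a single bond, which leaves a vinyl group with C1 as its methylene end. N3-N4 and N4-N5 are drawn as double bonds on both sides, and the drawn negative charge stands on N5 in the product, with the positive charge still on N4. The chlorine stays on C8. That carbon now bears four different groups: the chlorine, one hydrogen, the azide group and the vinyl group. The product is drawn with one defined configuration at C8.

How far a bond has come means the share that it has made of its change in Wiberg bond order between the path's two ends; energies are electronic, at B3LYP-D3(BJ)/def2-SVP, in the gas phase, counted from the minimum at the reactant end of the path. This step's barrier is 27.1 kcal/mol and its reaction energy -0.1 kcal/mol. At the saddle point N3-C8 measures 2.10 Å (bond order 0.36) and N5-C1 measures 2.17 Å (bond order 0.32). On the mean the two forming and breaking bonds have come 51% of their way at the saddle point; the 47 steps of its class computed alike show a median of 53%, eight of ten between 50% and 54%: this step lies at the lower edge of that span, within a point of its end. Up to a reaction energy of +3.7 kcal/mol, their median, these steps make up the less uphill half, with saddle points at a median of 50%; the other half at 54%: in this class the bonds have come less far at the saddle points of the less uphill steps; this step is of the less uphill half. Its class beside two others computed alike, in the order of their median reaction energies; each gives that median and the median of how far the bonds have come at the saddle points: 231 steps of the kind a diimide reduction of an alkene: -71.4 kcal/mol, 21%; 44 steps of the kind an uncatalysed four-centre hydrosilylation of an imine: -28.9 kcal/mol, 46%; this step's own class, 47 steps: +3.7 kcal/mol, 53%. In 0 of every 100 steps of this step's class the bond that stands in N3-C8's place is further along at the saddle point than the one in N5-C1's, in 94 the other way round; in 6 the two are level or no call can be made; in this step N5-C1 is the further along. A next step of this step's class has 3 points to allow for around the class's median: eight of ten or more of its steps keep within that; less far the less uphill that next step is.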